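What the forecaster could see was the drawn structures, the list of bonds that change, the level and the medium; it could see no number of the calculation. The reaction as drawn is `C=C[CH2:5][NH:1][C:2](C)(C)[CH3:9]>>C=C/[CH:5]=[NH+:1]/[C-:2](C)C.[CH4:9]`.

What do the structures say? In the reactant, N1 carries C5, the allylic carbon, on one side and C2, a quaternary carbon, on the other. C2 bears three methyl groups, and C9 is the carbon of one of them. H5 sits on C5. Across the arrow, C9-H5 forms, while C2-C9 and C5-H5 break. The methyl group leaves with H5 as methane, `C`. The other product, `C=C/[CH:5]=[NH+:1]/[C-:2](C)C`, has C5 doubly bonded to a positively charged N1 and a negative charge on C2.

What should such a step cost? The forecaster reasoned that the bond from C2 to the methyl group was strong and had no leaving-group activation. It also reasoned that the hydrogen was not acidic and that the methyl carbon was a poor acceptor. The vinyl group on C5 and the two remaining methyl groups on C2 were expected to offer scant relief.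

What should the transition state look like? The forecaster reasoned that the step would be strongly uphill because the product side carried a high-energy charged species beside methane. It concluded that the transition state would lie late and look much like the products. The forecaster pictured C2-C9 as largely severed at that point and C5-H5 as clearly stretched.

How high is the climb in the calculation? Unless something else is named, an energy here is an electronic energy at ωB97M-V/def2-TZVP on geometries from B3LYP-D3(BJ)/def2-SVP in the gas phase, and a barrier is counted from the minimum at the reactant end of the path. The overall balance of the step comes to a reaction energy of 37.0 kcal/mol in electronic energy between the minima at the two ends of the path at ωB97M-V/def2-TZVP//B3LYP-D3(BJ)/def2-SVP in the gas phase. For the climb itself the calculation gives a barrier of 79.1 kcal/mol in electronic energy above the minimum at the reactant end of the path at ωB97M-V/def2-TZVP//B3LYP-D3(BJ)/def2-SVP in the gas phase. The blind forecast of 78.0 kcal/mol for the barrier in electronic energy above the minimum at the reactant end of the path at ωB97M-V/def2-TZVP//B3LYP-D3(BJ)/def2-SVP in the gas phase was 1.1 kcal/mol too low, which counts as a hit.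

What kind of path is it? The path has a single stage, with a single imaginary frequency of 1367i cm-1 at the saddle point. The motion in that mode is shared out as follows: C9-H5 makes up 54% of the stretching of the three forming and breaking bonds in the imaginary mode, C5-H5 makes up 46% of the stretching of the three forming and breaking bonds in the imaginary mode and C2-C9 makes up 1% of the stretching of the three forming and breaking bonds in the imaginary mode.

Where does the carbon-carbon bond stand at the saddle point? The optimised reactant has a C2-C9 distance of 1.54 Å at the reactant end of the path, and the saddle point has a C2-C9 distance of 2.41 Å at the transition state. The forecast of 2.25 Å for C2-C9 was 0.16 Å too short.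

And the carbon-hydrogen bond on the allylic side? Its starting value is a C5-H5 distance of 1.11 Å at the reactant end of the path, and the saddle point shows a C5-H5 distance of 1.36 Å at the transition state. The forecast of 1.45 Å for C5-H5 was 0.09 Å too long, which counts as a hit.

The bond being made remains. For it the computed path has a C9-H5 distance of 1.48 Å, and it ends with a C9-H5 distance of 1.10 Å at the product end of the path.

How far have the bonds come, then? The bond orders are of Wiberg's kind, in the IAO basis and the charges are IAO charges, at B3LYP-D3(BJ)/def2-SVP. The saddle point carries a C2-C9 bond order of 0.34 at the transition state, a C5-H5 bond order of 0.51 and a C9-H5 bond order of 0.43. The bond between C2 and N1, drawn single on both sides, shows a C2-N1 bond order of 1.33. The leaving methyl carbon has C9 with a charge of -0.40 e at the reactant end of the path and C9 with a charge of -0.59 e at the transition state. The travelling hydrogen has H5 with a charge of 0.10 e at the reactant end of the path and H5 with a charge of 0.13 e at the transition state. In terms of progress, C2-C9 has made 66% of its change in bond order, C5-H5 has made 45% of its change in bond order and C9-H5 has made 44% of its change in bond order. The three forming and breaking bonds have made 52% of their change in bond order on average. The blind forecast that the transition state would be late does not hold: the saddle point is central.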